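`CC(C)[C:3]([O:4][CH2:1][CH:8]=[CH2:5])=[S:6]>>CC(C)[C:3](=[O:4])[S:6][CH2:5][CH:8]=[CH2:1]`

`COc1ccc([C:3]([O:4][CH2:1][CH:8]=[CH2:5])=[S:6])cc1>>COc1ccc([C:3](=[O:4])[S:6][CH2:5][CH:8]=[CH2:1])cc1`

Taken from left to right as drawn, the one reaction is a [3,3] rearrangement of an O-allylic thiono compound to the S-allylic thiolo compound, drawn as one step and so is the other.

Same in both reactions: the atoms whose bonds change, under the same labels, with C1, C8 and C5 as a three-carbon chain and C3 carrying O4 and S6. On the left-hand side of each, C3 has a double bond to S6 and a single bond to O4, O4 holds the chain through C1, and the double bond of the chain lies between C8 and C5. On the right-hand side, S6 holds the chain through C5, and C1 is the methylene end of the double bond. Bond by bond, for both: S6-C5 forms and O4-C1 breaks. C3-O4 rises to a double bond and S6-C3 drops to a single bond. C1-C8 rises to a double bond and C8-C5 drops to a single bond. The one change between the two reactions is the group on C3. The isopropyl member has an isopropyl group there, joined through its central carbon. The 4-methoxyphenyl member has a 4-methoxyphenyl group, joined through the ring carbon opposite the methoxy group. On both sides of each reaction, that group sits directly on C3, itself an atom whose bonds change.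

Reaction energies are ranked with their signs, the more negative being the lower, and not ranked at 1.0 kcal/mol or less apart; reactants and products keep their gas-phase structures, and the solvent model is applied to these in a single-point calculation; right-hand side less left-hand side, taken between the reactant and the product, each at its lowest located minimum: that is either member's reaction energy; the four reaction energies are electronic energies, computed at B3LYP-D3(BJ)/def2-SVP. The reaction energies in the gas phase are -12.3 kcal/mol (the isopropyl member) and -10.8 kcal/mol (the 4-methoxyphenyl member); the difference comes to 1.5 kcal/mol, and the lower value belongs to the isopropyl member. For the reaction energy in a conductor-like polarizable continuum model of toluene the calculation returns -12.3 kcal/mol for the isopropyl member and -11.0 kcal/mol for the 4-methoxyphenyl member; the isopropyl member's reaction energy is the lower of the two, by 1.3 kcal/mol. The difference, the 4-methoxyphenyl member's reaction energy less the isopropyl member's, is itself a reaction energy: that of a formal exchange, the 4-methoxyphenyl member's reaction run forwards and the isopropyl member's run backwards. On going from the gas phase to the conductor-like model of toluene the reaction energy of the isopropyl member shifts by 0.0 kcal/mol, the one of the 4-methoxyphenyl member by -0.2 kcal/mol; the difference between the two changes by 0.2 kcal/mol, from +1.5 kcal/mol to +1.3 kcal/mol. The count for this class covers 143 pairs built from 121 reactions: the median sizes are 0.2 kcal/mol for the shift of a reaction energy and 0.2 kcal/mol for the change of a difference; in eight pairs out of ten the change stays at 0.3 kcal/mol or less; a lower member is named in the gas phase in 64 pairs; in the conductor-like model of toluene that member stays lower in 57, gives way in none, and the call is too close in 7; that count includes this pair. In the case of one more pair from this class, take the difference in the conductor-like model of toluene to be its value in the gas phase: within 0.3 kcal/mol of that value eight times out of ten; in 57 of the 64 ranked pairs the lower member stays the same; in this class one reaction energy alone shifts no more than a difference changes: 0.2 kcal/mol against 0.2 kcal/mol in the median; whether the continuum model is right in itself, these counts do not say. For this pair the rule is off by 0.2 kcal/mol, a miss within the 0.3 kcal/mol that covers eight pairs in ten; in the gas phase as in the conductor-like model of toluene, the lower reaction energy belongs to the isopropyl member.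

How often such an estimate holds was counted on some computed cases of the class; for further cases it may hold less often.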